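`c1cc(c(cc1)-c1ccccc1)C(=O)Nc1c(OC[CH:8]=[CH2:1])[c:9]c(cc1)C(N1CCCCc2sccc21)=O`

At the transition state of this ring closure, how far apart are C1 and C9, and how large is the barrier?

The step as drawn: `c1cc(c(cc1)-c1ccccc1)C(=O)Nc1c(OC[CH:8]=[CH2:1])[c:9]c(cc1)C(N1CCCCc2sccc21)=O>>c1cccc(c1)-c1c(C(Nc2c3OC[CH:8][CH2:1][c:9]3c(cc2)C(=O)N2c3c(CCCC2)scc3)=O)cccc1`

The drawing shows a closure of a six-membered ring by an aryl radical onto an allyl group.

Notes to self, reading the structures. C9 is the aromatic ring carbon drawn without a hydrogen, and it carries the radical. On one side it has the ring carbon bearing the amide carbonyl; on the other side it has the ring carbon bearing the ether oxygen of the allyl group. Next to that oxygen-bearing carbon sits the ring carbon with the second amide, attached through its nitrogen. From the oxygen, the chain runs through a methylene to C8 and then to the terminal C1.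

One bond forms: C1-C9. C1-C8 becomes single, and C8 is the radical carbon in the product. Nothing drawn breaks.

What do these two bonds look like at the transition state? The computation yields C1-C9 of length 2.37 Å at the transition state and C1-C8 measuring 1.34 Å at the saddle point. For the double bond, the picture to set beside that is C1-C8 measuring 1.32 Å at the start of the path. In the closed ring, the computed structure has C1-C9 of length 1.51 Å at the product end of the path and C1-C8 measuring 1.48 Å in the path's last minimum.

Now the energies. For these, gas-phase electronic energy is meant, measured from the starting minimum. Both geometries and energies come from the neural network potential OrbMol v2.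

How high is the climb? The ring closure comes with a 3.6 kcal/mol barrier. And where does the step finish? For the step as a whole, the computation yields a -40.6 kcal/mol reaction energy, from one end of the path to the other. A single starting conformer stands behind the barrier. The potential imitates ωB97M-V with def2-TZVPD.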